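`C[C:8]#[N+:3][S-:7].CC(C)N(C)[C:2]#[N:9]>>CC(C)N(C)[c:2]1[s:7][n:3][c:8](C)[n:9]1`

`[CH:8]#[N+:3][S-:7].CC(C)N(C)[C:2]#[N:9]>>CC(C)N(C)[c:2]1[s:7][n:3][cH:8][n:9]1`

The pair shown is made of two reactions of a single class: from left to right as drawn, a 1,3-dipolar cycloaddition of a nitrile sulfide to a cyano group each time.

Both reactions share one partner on the left-hand side: `CC(C)N(C)[C:2]#[N:9]`, in which the cyano group C2-N9 stands on an amine nitrogen carrying a methyl and an isopropyl group. The other molecule on that side is a nitrile sulfide, an open chain of C8, N3 and S7, with a triple bond C8-N3, a formal positive charge on N3 and a formal negative charge on S7. On the right-hand side of each reaction stands one molecule, a five-membered ring of C2, S7, N3, C8 and N9 that bears no formal charge. Two bonds form, C8-N9 and S7-C2, and each joins an end of the nitrile sulfide to an end of the cyano group. No bond between labelled atoms is gone as drawn: C8-N3 and N9-C2, triple on the left-hand side, are bonds of the ring on the right-hand side. The one group changed is the substituent on C8: the methyl member has a methyl group there, the hydrogen member a hydrogen atom. It sits directly on an atom whose bonds change: on the left-hand side at the carbon end of the nitrile sulfide, on the right-hand side on the ring carbon between N3 and N9.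

One definition serves both members: right-hand side less left-hand side, taken between the separate, relaxed molecules of the two sides; in the solvent model no structure is relaxed again: reactants and products stand as optimised in the gas phase; a difference of 1.0 kcal/mol or less is too close to call; above that, the lower reaction energy is the more negative or less positive one; the level B3LYP-D3(BJ)/def2-SVP and electronic energy are common to the four reaction energies. The methyl member has a reaction energy of -59.7 kcal/mol in the gas phase, the hydrogen member one of -63.0 kcal/mol; the difference comes to 3.3 kcal/mol, and the lower value belongs to the hydrogen member. The reaction energies in a conductor-like polarizable continuum model of toluene are -55.8 kcal/mol (the methyl member) and -60.0 kcal/mol (the hydrogen member); the two differ by 4.2 kcal/mol, with the hydrogen member the lower. Run the hydrogen member's reaction forwards and the methyl member's backwards, on paper: the energy of that exchange is the hydrogen member's reaction energy less the methyl member's. The shifts from the gas phase to the conductor-like model of toluene are +3.9 kcal/mol (the methyl member) and +3.0 kcal/mol (the hydrogen member); the difference between the two changes by 0.9 kcal/mol, from -3.3 kcal/mol to -4.2 kcal/mol. Within the class (40 counted pairs from 30 reactions), by size, reaction energies shift by 2.3 kcal/mol in the median and differences change by 0.7 kcal/mol; eight in ten differences change by no more than 1.6 kcal/mol; 32 pairs can be ranked in the gas phase, and in the conductor-like model of toluene the ranking is unchanged in 30, reversed in none and lost, as too close, in 2; this pair is part of that count. In the case of one more pair from this class, the difference in the conductor-like model of toluene can be put equal to the one in the gas phase, a rule that is off by 1.6 kcal/mol or less eight times out of ten; the ranking is kept in 30 of 32 ranked pairs; one reaction energy alone shifts by 2.3 kcal/mol in the median, at least double the 0.7 kcal/mol of a difference; what is measured is the change of medium, not the error of the continuum model. In this pair the difference changes by 0.9 kcal/mol, within the rule's 1.6 kcal/mol; the ranking is the same both times: the hydrogen member lies lower in the gas phase and in the conductor-like model of toluene.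

How often such an estimate holds was counted on some computed cases of the class; for further cases it may hold less often.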